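`C[n:7]1[cH:4]c[cH:9][c:5]1O`

Two bonds to hydrogen define this step: C9-H9 breaks and C5-H9 forms. The starting material `C[n:7]1[cH:4]c[cH:9][c:5]1O` is a five-membered ring in which N7 carries a methyl group and is joined to C4 on one side and to C5 on the other. C5 bears the hydroxyl group, and its ring neighbour C9 bears H9. The hydrogen therefore moves from one ring carbon to the adjacent one, as the labelled equation `C[n:7]1[cH:4]c[cH:9][c:5]1O>>C[N:7]1[CH+:4]C=[C-:9][C@@H:5]1O` sets out. In the product `C[N:7]1[CH+:4]C=[C-:9][C@@H:5]1O`, C5 holds four single bonds, to N7, to C9, to the hydroxyl oxygen and to the former H9. C9 is left with two neighbours and is drawn with a negative formal charge, while C4 is drawn with a positive one. At the saddle point the reacting atoms C9, H9 and C5 form a ring of three atoms. The saddle point and the minima on both sides of it were optimised at B3LYP-D3(BJ)/def2-SVP in the gas phase, and every other level enters as a single point on those geometries.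

How high is the barrier for such a shift of hydrogen between neighbouring carbons? How does the number move when the level is changed? How does the energy of the charge-separated product stand against that of the starting ring? A convention comes before the numbers: unless something else is named, an energy here is an electronic energy at B3LYP-D3(BJ)/def2-SVP in the gas phase, and a barrier is counted from the minimum at the reactant end of the path. For the climb to the saddle point the calculation gives a barrier in electronic energy above the minimum at the reactant end of the path at B3LYP-D3(BJ)/def2-SVP in the gas phase that comes to 74.3 kcal/mol. The single point with the next level gives a barrier in electronic energy above the minimum at the reactant end of the path at M06-2X/def2-TZVP//B3LYP-D3(BJ)/def2-SVP in the gas phase that comes to 73.4 kcal/mol. The third level gives a barrier in electronic energy above the minimum at the reactant end of the path at ωB97M-V/def2-TZVP//B3LYP-D3(BJ)/def2-SVP in the gas phase that comes to 70.9 kcal/mol.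

The reaction energies are taken in the same order of levels. The calculation gives a 66.4 kcal/mol reaction energy in electronic energy between the minima at the two ends of the path at B3LYP-D3(BJ)/def2-SVP in the gas phase. The next single points give a 66.0 kcal/mol reaction energy in electronic energy between the minima at the two ends of the path at M06-2X/def2-TZVP//B3LYP-D3(BJ)/def2-SVP in the gas phase. The third treatment gives a 62.9 kcal/mol reaction energy in electronic energy between the minima at the two ends of the path at ωB97M-V/def2-TZVP//B3LYP-D3(BJ)/def2-SVP in the gas phase.

The shifts of the barrier against the level of the geometry remain. According to the calculation, in electronic energy in the gas phase, the change from B3LYP-D3(BJ)/def2-SVP to M06-2X/def2-TZVP//B3LYP-D3(BJ)/def2-SVP moves the barrier, counted from the minimum at the reactant end of the path, by 0.9 kcal/mol, which counts as about the same. For the other level the calculation finds that, in electronic energy in the gas phase, the change from B3LYP-D3(BJ)/def2-SVP to ωB97M-V/def2-TZVP//B3LYP-D3(BJ)/def2-SVP lowers the barrier, counted from the minimum at the reactant end of the path, by 3.4 kcal/mol.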